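Let us put the two structures side by side, `[H]/N=[C:8](\C)[CH:3](O)[C:7](C)=[O:5]` on the left of the board and `[H]/N=[C:8](\C)[O:5]/[C:7](C)=[CH:3]/O` on the right, and begin where the forecaster began. The forecaster pictured the imine carbon C8 as the one atom that travels. On the drawing that is plain enough: C8-C3 breaks, C8-O5 forms, and the ketone at C7 becomes an enol ether with an alkene toward C3. The reacting atoms are C8, C3, C7 and O5, so they close a ring of four atoms at the transition state.

What would that ring cost? The forecaster reasoned that the migrating carbon stays roughly trigonal all the way across, so that both partial bonds should be long and weak at the saddle point. It thought that the substituents would help somewhat. The forecaster argued that the imine nitrogen should make C8 electrophilic, so that a lone pair on O5 could push toward it while the old bond loosens. The hydroxyl group on C3 was expected to support the developing enol. The methyl groups were thought to be passive. Even so, the forecaster judged that a four-centre shift of carbon from carbon to oxygen should carry its own intrinsic price, and that exchanging a ketone for an enol should add to it. From these arguments it guessed its barrier.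

On the geometry, the forecaster assumed that breaking and making would be tightly coupled within such a ring and that the energy change of the reaction should be limited. It concluded that the transition state would be central. Both distances were expected to be stretched to about the same degree, with the carbon-oxygen contact expected to be the tighter one, since to the forecaster oxygen would be approaching a carbon already prepared to accept it.

Now we turn to the calculation, and we start with geometry. At the start of the path we have C8-C3 measuring 1.53 Å at the reactant end of the path, an ordinary single bond on our drawing. The optimised saddle point has C8-C3 measuring 2.37 Å at the transition state. The forecast of 2.05 Å for C8-C3 is 0.32 Å shorter than the calculated value. The other side of the ring is the new contact, and there we find C8-O5 measuring 1.88 Å. For this distance, the forecast of 1.95 Å for C8-O5 is 0.07 Å longer than the calculated value and counts as a hit.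

Next we ask how far each bond has come. A word on definitions: bond orders are Wiberg bond orders in the IAO basis and charges are IAO charges, at B3LYP-D3(BJ)/def2-SVP. In these terms C8-C3 has covered 87% of the way to its product bond order at the transition state, while C8-O5 has covered 29% of the way to its product bond order. Breaking thus runs well ahead of making: the two are less tightly coupled, and the distances less evenly stretched, than the forecaster expected. Averaging is done for us: on average the two forming and breaking bonds stand at 58% of their change in bond order. On the position along the path, the blind forecast that the transition state would be central holds: this is a central transition state.

That leaves the height of the saddle point. Our convention: what follows is electronic energy at ωB97M-V/def2-TZVP on geometries from B3LYP-D3(BJ)/def2-SVP in the gas phase wherever nothing else is named, with each barrier counted from the minimum at the reactant end of the path. The climb out of the hydroxy ketone comes out as a barrier in electronic energy above the minimum at the reactant end of the path at ωB97M-V/def2-TZVP//B3LYP-D3(BJ)/def2-SVP in the gas phase that comes to 83.2 kcal/mol. The blind forecast of 46.0 kcal/mol for the barrier in electronic energy above the minimum at the reactant end of the path at ωB97M-V/def2-TZVP//B3LYP-D3(BJ)/def2-SVP in the gas phase lies 37.2 kcal/mol under the calculated value.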